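Notes to self on this rearrangement, starting from `COC/[CH:3]=[CH:5]/[O:1][CH2:4]/[CH:9]=[CH:6]\C`. Reading off the drawing: O1 is an ether oxygen joined to the vinyl carbon C5 on one side and to the methylene C4 on the other. C5 is double-bonded to C3, and C3 carries a methoxymethyl group. C4 is joined to C9, C9 is double-bonded to C6, and C6 carries a methyl group. The product is `COC[C@H:3]([C@@H:6](C)[CH:9]=[CH2:4])[CH:5]=[O:1]`. To get there, C3-C6 forms and O1-C4 breaks. C5-O1 rises to a double bond, giving the aldehyde, and C4-C9 rises to a double bond, giving the terminal alkene. C3-C5 drops to a single bond, and C9-C6 drops to a single bond. The reacting atoms form a ring of six atoms at the transition state, and its shape is a boat.

What would one say from the structures alone? The forecaster pictured a pericyclic shift through a single cyclic transition state, so it expected one continuous run with no intermediate. The forecaster reasoned that the boat arrangement would cost extra compared with the alternative geometry. It thought the methyl group on C6 and the methoxymethyl group on C3 should each add a small increment to the barrier. The forecaster judged neither group to be conjugated into the reacting array, so the step should behave like an ordinary alkyl-substituted case. The forecaster argued that the oxygen-carbon bond is the weaker one, so its stretching should run ahead of the closing of the new carbon-carbon bond. It expected a transition state roughly midway, and it reasoned that the energy released on making a carbonyl should keep the transition state from being late.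

Conventions before any number: energies are given in electronic energy at B3LYP-D3(BJ)/def2-SVP in the gas phase, unless something else is named, and a barrier is counted from the minimum at the reactant end of the path. Also, by bond order is meant the Wiberg bond order in the IAO basis.

Now walk the path from the reactant end, watching the two ends of the chain and the ether link. On the way up to the top, 26% into the stretch of the path in which the bonds change, the electronic energy at B3LYP-D3(BJ)/def2-SVP in the gas phase stands at 27.0 kcal/mol above the minimum at the reactant end of the path; C3-C6 is 2.62 Å long (bond order 0.12), O1-C4 is 1.87 Å long (0.53).

Where is the top? For this, the transition state lies at 39% of the stretch of the path in which the bonds change. The climb to it comes out as a 28.9 kcal/mol barrier in electronic energy above the minimum at the reactant end of the path at B3LYP-D3(BJ)/def2-SVP in the gas phase. A single-point check on the same geometry has a 36.3 kcal/mol barrier in electronic energy above the minimum at the reactant end of the path at ωB97M-V/def2-TZVP//B3LYP-D3(BJ)/def2-SVP in the gas phase. On the height, the blind forecast of 31.0 kcal/mol for the barrier in electronic energy above the minimum at the reactant end of the path at B3LYP-D3(BJ)/def2-SVP in the gas phase lies 2.1 kcal/mol over the calculated value.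

Past the top, look again at the same two distances and their bond orders: 48% into the stretch of the path in which the bonds change, the electronic energy at B3LYP-D3(BJ)/def2-SVP in the gas phase stands at 28.1 kcal/mol above the minimum at the reactant end of the path; C3-C6 is 2.39 Å long (bond order 0.35), O1-C4 is 2.15 Å long (0.23).

How are the two bond changes spaced? In the calculation O1-C4 is half changed at 31% of the stretch of the path in which the bonds change, and C3-C6 is half changed at 59% of that stretch. The sequence: the blind forecast that O1-C4 would change before C3-C6 along the path holds: along the path C3-C6 lags behind O1-C4.

As for the place of the saddle point, the forecast that the transition state would be central holds: judged by how far the bond changes have come, the transition state is central.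

The forecast that the path would run in one stage holds: the path runs in one stage.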